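Student: How does a retro-ene type fragmentation of this amino vinylallene actually run, bond by bond?

Let us begin at the reactant end, where every bond still stands as drawn. The reactant is `C[C:1]([C:6](N)=[C:5]=[CH2:7])=[CH2:2]`. C1 carries a methyl group, holds a double bond to the methylene carbon C2, and is joined by a single bond to C6. C6 bears the amino group and opens the allene that runs through C5 to the terminal methylene C7. H2 is one of the two hydrogens on C2. The products are `C[C:1]#[CH:2]` and `N[C:6]#[C:5][CH3:7]`.

Reading one side against the other gives the list of changes. H2-C2 breaks, and C7-H2 forms, so the hydrogen passes from one end of the molecule to the other. C6-C1 breaks, which cuts the skeleton into two fragments. Around these three events the multiple bonds shift: the double bond between C1 and C2 ends as a triple bond, the double bond between C6 and C5 ends as a triple bond, and the double bond between C7 and C5 ends as a single bond. The atoms C1, C2, H2, C7, C5 and C6 form a ring of six atoms in the transition state.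

That leaves several questions open. Does the path run through an intermediate? Where on the path does the transition state lie? How do the hydrogen transfer and the carbon-carbon cleavage stand relative to each other there? And how high is the barrier?

Two conventions come before the numbers. For the bonds, by bond order is meant the Wiberg bond order in the IAO basis. For the energies, unless something else is named, an energy here is an electronic energy at B3LYP-D3(BJ)/def2-SVP in the gas phase, and a barrier is counted from the minimum at the reactant end of the path.

On the shape of the path, the path runs in one stage.

Now walk along it and stop on the way up, looking at the carbon-carbon bond and at where H2 stands between its two carbons: at 49% of the stretch of the path in which the bonds change the electronic energy at B3LYP-D3(BJ)/def2-SVP in the gas phase is 69.0 kcal/mol above the minimum at the reactant end of the path, with C7-H2 at 1.52 Å (bond order 0.26), H2-C2 at 1.23 Å (0.65), C6-C1 at 2.16 Å (0.50).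

Where is the top? The calculation finds that the transition state comes at 59% of the stretch of the path in which the bonds change, and judged by how far the bond changes have come, the transition state is late. As for the hydrogen's two bonds, at the transition state, H2-C2 and C7-H2 are about equally far along. For the cleavage against the hydrogen's departure, C6-C1 and H2-C2 are about equally far along at the transition state.

The height of that top comes out of the calculation as a 74.6 kcal/mol barrier in electronic energy above the minimum at the reactant end of the path at B3LYP-D3(BJ)/def2-SVP in the gas phase. Beside it, the calculation gives a 78.0 kcal/mol barrier in electronic energy above the minimum at the reactant end of the path at ωB97M-V/def2-TZVP//B3LYP-D3(BJ)/def2-SVP in the gas phase.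

Past the top, look again at the same three bonds, now with an eye on the two fragments and on which carbon holds H2: at 75% of the stretch of the path in which the bonds change the electronic energy at B3LYP-D3(BJ)/def2-SVP in the gas phase is 70.4 kcal/mol above the minimum at the reactant end of the path, with C7-H2 at 1.15 Å (bond order 0.78), H2-C2 at 1.71 Å (0.15), C6-C1 at 2.38 Å (0.14).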